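An acetyl group and a para-fluorophenyl group stand at the two ends of the reacting chain of `C[C:2](=O)[O:9]/[CH:3]=[N:7]/c1ccc(F)cc1`: C2, the carbonyl carbon of the acetyl group, is singly bonded to O9; O9 is singly bonded to C3, which bears one hydrogen; C3 is doubly bonded to N7; and N7 carries the aryl ring. On the other side stands `C[C:2](=O)[N:7](c1ccc(F)cc1)[CH:3]=[O:9]`, an imide: N7 is bonded to the aryl ring and to two carbonyl carbons, C2 of the acetyl group and C3 of a formyl group, whose carbonyl oxygen is O9. As drawn, from left to right, this step is a Mumm rearrangement. N7-C2 is the new bond on the product side, and O9-C2 is gone. C2 passes from O9 to N7, taking its methyl group and its carbonyl oxygen with it. C3-N7 drops to a single bond, and C3-O9 rises to a double bond. N7 has two neighbours in the reactant and three in the product, and O9 has two in the reactant and one in the product. The two molecules are neutral isomers of one another. By reaction energy is meant the difference between the reactant and the product, each at its lowest located minimum; both levels are run on one set of geometries, from B3LYP-D3(BJ)/def2-SVP; electronic energies in the gas phase are used throughout. This step's reaction energy is -13.7 kcal/mol at B3LYP-D3(BJ)/def2-SVP and -12.1 kcal/mol at ωB97M-V/def2-TZVP: the reaction energy shifts by +1.6 kcal/mol. Among the 147 steps counted for this class, shifts run from +1.5 kcal/mol to +3.1 kcal/mol in eight cases of ten, with a median of +2.3 kcal/mol; this step, one of those counted, lies inside that span. For a further step in this class, the reaction energy at ωB97M-V/def2-TZVP is estimated as the one at B3LYP-D3(BJ)/def2-SVP plus 2.3 kcal/mol, give or take 0.8 kcal/mol, that span's farthest reach from its median; the margin is on the shift between the two levels alone, not on how accurate either level is. Applied to this step, the rule turns -13.7 kcal/mol into -11.4 kcal/mol (plus 2.3 kcal/mol); the value computed at ωB97M-V/def2-TZVP is -12.1 kcal/mol; the two values lie 0.7 kcal/mol apart, inside the margin.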